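Begin with what has to be made and what has to be given up. In `[H]/[N:9]=[C:1](\C)[CH2:8][C:6]#C` the nitrogen N9 is doubly bonded to C1, C1 carries a methyl group and the methylene carbon C8, and C8 holds the alkyne carbon C6. In `C#[C:6][NH:9][C:1](C)=[CH2:8]` the alkyne carbon sits on nitrogen. One bond forms, N9-C6. One bond breaks, C8-C6. Between these ends, C8-C1 rises to a double bond, and C1-N9 drops to a single bond. The hydrogen on N9 stays where it is, and the triple bond at C6 is drawn the same on both sides.

The four atoms N9, C1, C8 and C6 are the ones that matter, and at the transition state the reacting atoms form a ring of four atoms. The drawing tells nothing beyond that, so a sceptic has to put questions. Does C6 let go of C8 while it takes hold of N9, or does one event come ahead of the other? Where along the path does the energy reach its top? How high is that top, and does the answer depend on the method used?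

Two conventions must be settled ahead of any number. On the bonds, bond orders are Wiberg bond orders in the IAO basis. On the energies, what follows is electronic energy at B3LYP-D3(BJ)/def2-SVP in the gas phase wherever nothing else is named, with each barrier counted from the minimum at the reactant end of the path.

The sequence is the thing to ask about now. On this point the calculation is plain: along the path C8-C6 lags behind N9-C6. The manner of the passage is the next thing to know, and here the path runs in two stages through a single transition state, with no minimum between them.

Where, then, is the top of the path, and what do the two bonds at C6 look like there? The thing to inspect is how C6 is held by each of its two partners. In the computed path, 74% into the stretch of the path in which the bonds change, the electronic energy at B3LYP-D3(BJ)/def2-SVP in the gas phase stands at 68.8 kcal/mol above the minimum at the reactant end of the path; N9-C6 is 1.41 Å long (bond order 1.03), C8-C6 is 1.89 Å long (0.56). As for its position, judged by how far the bond changes have come, the transition state is late.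

How high is the climb? The path's own answer is a 68.8 kcal/mol barrier in electronic energy above the minimum at the reactant end of the path at B3LYP-D3(BJ)/def2-SVP in the gas phase. A second method applied to the same geometries yields a 74.7 kcal/mol barrier in electronic energy above the minimum at the reactant end of the path at ωB97M-V/def2-TZVP//B3LYP-D3(BJ)/def2-SVP in the gas phase.

One matter is left. Beyond the top, what remains between C8 and C6, and what has the link from nitrogen to the alkyne carbon become? The place to look is close to the product end of the stretch, again at the two partners of C6. There, 97% into the stretch of the path in which the bonds change, the electronic energy at B3LYP-D3(BJ)/def2-SVP in the gas phase stands at 46.8 kcal/mol above the minimum at the reactant end of the path; N9-C6 is 1.37 Å long (bond order 1.14), C8-C6 is 2.21 Å long (0.10).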